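`COC(=O)[C@@H]1[C@H](c2ccco2)[C@H:7]2[C:3](=O)[O:1][C@@H:8]1[CH:9]=[CH:5]2`

How far along its path does the saddle point lie when this bicyclic compound gives up carbon dioxide, and where does that stand among steps of its kind?

Start with the bonds that have to be broken, C7-C3 and C8-O1, and read them off the reaction as drawn: `COC(=O)[C@@H]1[C@H](c2ccco2)[C@H:7]2[C:3](=O)[O:1][C@@H:8]1[CH:9]=[CH:5]2>>O=[C:3]=[O:1].COC(=O)[C@@H]1[C@H](c2ccco2)[CH:7]=[CH:5][CH:9]=[CH:8]1`. The step drawn here, read from left to right, is a retro-Diels-Alder loss of carbon dioxide from the bicyclic adduct of a 2-pyrone and an alkene.

Let us walk through the left-hand structure patiently. C7 and C8 are the two bridgehead carbons, and three bridges of two atoms each run between them. One bridge holds C3 and O1: C7 carries the carbonyl carbon C3, C3 is singly bonded to O1, and O1 is joined to C8. Another bridge is the alkene, with C9 on C8, C5 on C7, and a double bond between C9 and C5. The remaining bridge holds the two carbons that carry the substituents, and neither of them is a reacting atom. The carbon next to C8 bears the methyl ester group. The carbon next to C7 bears the furan ring, attached through the ring carbon beside the furan oxygen. C7, C8, C9 and C5 each carry one hydrogen.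

Now read across the arrow. C7-C3 breaks and C8-O1 breaks, and no new bond between separate atoms is drawn in this step. C3, O1 and the carbonyl oxygen leave as carbon dioxide, and in that molecule O1-C3 rises to a double bond. On the remaining ring, C7-C5 rises to a double bond and C9-C8 rises to a double bond, while C5-C9 drops to a single bond.

The ring of that product has six carbons, and its two double bonds are joined by one single bond. The ester-bearing carbon stands next to C8, which is doubly bonded to C9. The furan-bearing carbon stands next to C7, which is doubly bonded to C5. C7 and C8 are stereocentres on the left and alkene carbons on the right. The ester group and the furan ring are drawn alike on both sides, and neither side carries a formal charge.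

Where, between the bicycle and the two products, does the saddle point stand, and how far have C7-C3 and C8-O1 come there?

At B3LYP-D3(BJ)/def2-SVP in the gas phase: electronic energies, counted from the minimum at the reactant end of the path; a bond's progress is the share made of its change in Wiberg bond order between the path's two ends. The barrier comes to 33.6 kcal/mol, the reaction energy to -7.7 kcal/mol. The saddle point in numbers: C7-C3 1.77 Å (bond order 0.60) and C8-O1 2.22 Å (bond order 0.26). 54%: so far, on the mean, the two breaking bonds have come at the saddle point; over 246 steps of the class, computed alike, the median is 54%, and the middle eight tenths run from 53% to 55%: this step lies at that median. Of these steps the half with a reaction energy of -9.5 kcal/mol or under has its saddle points at a median of 54%, the other half at 54%: within a point of each other: in this class the two halves do not part; this step is of the less downhill half. Beside two other classes computed alike, from the most downhill on, each with its median reaction energy and the median of how far the bonds have come at its saddle points: 76 steps of the kind a diimide reduction of an alkyne: -89.2 kcal/mol, 16%; this step's own class, 246 steps: -9.5 kcal/mol, 54%; 162 steps of the kind a 1,3-shift of a silyl group from nitrogen to oxygen: +4.6 kcal/mol, 52%. Over the steps of this step's class the bond in C7-C3's place is the further along at the saddle point in 0 of every 100, the one in C8-O1's place in 100; in 0 the two are level or no call can be made; in this step C8-O1 is the further along. A next step of this step's class has one point to allow for around the class's median: eight of ten or more of its steps keep within that.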